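The reactant `Brc1ccc([C:7]([CH2:2][O:6][CH:1]=[CH2:3])=[CH2:8])cc1` is an ether in which O6 links two unsaturated arms. On one side O6 carries the vinyl group, C1 doubly bonded to the terminal methylene C3. On the other side it carries the methylene C2, which is attached to C7. C7 bears the bromophenyl ring and a double bond to the terminal methylene C8. The bromine stands at the ring position opposite C7, away from every reacting atom. In the product `Brc1ccc([C:7](=[CH2:2])[CH2:8][CH2:3][CH:1]=[O:6])cc1` the aryl group still stands on an alkene carbon, and the chain ends in an aldehyde. Reading one structure against the other gives the bond changes. C3-C8 forms. O6-C2 breaks. C1-O6 rises to a double bond, as does C2-C7. C3-C1 drops to a single bond, and so does C7-C8. The six labelled atoms form a ring of six at the transition state, in a chair shape.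

From the structures alone a forecaster expected the aryl group on C7 to matter weakly for the barrier. The forecaster reasoned that the alkene would be conjugated to the ring on both sides of the reaction, and that the bromine would be too remote to count. The barrier should therefore lie close to that of an unsubstituted ether of the same kind. The forecaster thought the carbon-oxygen bond the weaker and more polarised of the two sigma bonds, so it expected O6-C2 to change before C3-C8. No intermediate was expected, so the path should run in a single stage. The forecaster judged that the transition state would be central in terms of bond change.

For the energies, what follows is electronic energy at B3LYP-D3(BJ)/def2-SVP in the gas phase wherever nothing else is named, with each barrier counted from the minimum at the reactant end of the path. For the bonds, by bond order is meant the Wiberg bond order in the IAO basis, by charge the IAO charge. The path is followed from the reactant end, with attention on the two sigma bonds of the ring. On the way up, at 23% of the stretch of the path in which the bonds change the electronic energy at B3LYP-D3(BJ)/def2-SVP in the gas phase is 20.9 kcal/mol above the minimum at the reactant end of the path, with C3-C8 at 2.46 Å (bond order 0.14), O6-C2 at 1.63 Å (0.75). What separates this point from the top is the question of where the saddle point lies, and the transition state comes at 42% of the stretch of the path in which the bonds change. The climb to it comes out as a barrier of 26.8 kcal/mol in electronic energy above the minimum at the reactant end of the path at B3LYP-D3(BJ)/def2-SVP in the gas phase. A single-point energy on the same geometry yields a barrier of 31.1 kcal/mol in electronic energy above the minimum at the reactant end of the path at ωB97M-V/def2-TZVP//B3LYP-D3(BJ)/def2-SVP in the gas phase. On the height of the climb, the blind forecast of 26.0 kcal/mol for the barrier in electronic energy above the minimum at the reactant end of the path at B3LYP-D3(BJ)/def2-SVP in the gas phase came out 0.8 kcal/mol too low, which counts as a hit.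

Beyond the saddle point the same two distances remain the things to watch, now on the product side. There, at 76% of the stretch of the path in which the bonds change the electronic energy at B3LYP-D3(BJ)/def2-SVP in the gas phase is 11.8 kcal/mol above the minimum at the reactant end of the path, with C3-C8 at 1.90 Å (bond order 0.77), O6-C2 at 2.19 Å (0.13). The course of each sigma bond can also be marked by a single point on the path: O6-C2 is half changed at 43% of the stretch of the path in which the bonds change, and C3-C8 is half changed at 53% of that stretch. As for the sequence of the two, the blind forecast that O6-C2 would change before C3-C8 along the path has the numbers leaning in its favour: they put O6-C2 ahead, though not by enough on every measure for a firm call. The forecast that the transition state would be central holds: judged by how far the bond changes have come, the transition state is central. With regard to the number of stages, the forecast that the path would run in one stage holds: the path runs in one stage.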